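Three bonds have to change in `C1CC1[C:4]1([N+:6](=[O:2])[O-:5])CC[CH2:1]1>>[O:2]=[N:6][OH:5].C1CC1[C:4]1=[CH:1]CC1`: H1-O5 forms, H1-C1 breaks, C4-N6 breaks. As drawn, from left to right, this step is a five-centre loss of nitrous acid from a nitroalkane.

I start with the reactant, `[O:2]=[N+:6]([O-:5])[C:4]1(C2CC2)CC[CH2:1]1`. The ring that carries the nitro group has four carbons. C4 is a ring carbon, and it bears two groups: the nitro group and a cyclopropyl ring. C1 is a ring neighbour of C4, and C1 carries H1. N6 is the centre of the nitro group and has a formal positive charge. N6 holds O2 by a double bond and O5 by a single bond. O5 has a formal negative charge. I write the chain out: H1, C1, C4, N6, O5. That makes five atoms, and the new bond joins the two ends of the chain. So H1 has to go from C1 to O5.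

Now the other side of the arrow. `[O:2]=[N:6][OH:5]` is nitrous acid, and it holds N6, O2, O5 and H1. `[CH:1]1=[C:4](C2CC2)CC1` keeps the four-membered ring and the cyclopropyl ring. C1-C4 rises to a double bond. That settles the bookkeeping. The drawing leaves two things open for me: the place of the transition state and the order of the bond changes.

Now I need energies and bond orders. Unless something else is named, an energy here is an electronic energy at B3LYP-D3(BJ)/def2-SVP in the gas phase and a barrier is counted from the minimum at the reactant end of the path. Bond orders are Wiberg bond orders in the IAO basis and charges are IAO charges. The path runs in one stage.

I walk the path from the reactant end. My eye goes to C4-N6 and H1-O5. 26% into the stretch of the path in which the bonds change, the electronic energy at B3LYP-D3(BJ)/def2-SVP in the gas phase stands at 19.4 kcal/mol above the minimum at the reactant end of the path; H1-O5 is 2.09 Å long (bond order 0.03), H1-C1 is 1.10 Å long (0.91), C4-N6 is 1.97 Å long (0.56).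

At what point does C4-N6 reach the middle of its change? C4-N6 reaches half of its change at 52% of the stretch of the path in which the bonds change.

Where does the transition state lie? The transition state is reached at 82% of that stretch. The calculation gives a 44.0 kcal/mol barrier at B3LYP-D3(BJ)/def2-SVP in the gas phase, in electronic energy, above the minimum at the reactant end of the path for the climb. Beside it stands a 46.9 kcal/mol barrier at ωB97M-V/def2-TZVP//B3LYP-D3(BJ)/def2-SVP in the gas phase, in electronic energy, above the minimum at the reactant end of the path.

How far have the three drawn bonds come at that saddle point? Early or late is judged here by the bond orders: on average the three forming and breaking bonds have come 61% of their way at the transition state (early under 40%, late over 60%), which makes it late; the place on the way, in per cent of the stretch, is a second measure.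

Do H1-C1 and H1-O5 change together or one after the other? Along the path H1-C1 and H1-O5 change together. H1-C1 reaches half of its change at 81% of the stretch of the path in which the bonds change, and H1-O5 reaches half of its change at 82% of that stretch.

I read H1-O5, H1-C1 and C4-N6 once more on the far side of the saddle point. 99% into the stretch of the path in which the bonds change, the electronic energy at B3LYP-D3(BJ)/def2-SVP in the gas phase stands at 32.7 kcal/mol above the minimum at the reactant end of the path; H1-O5 is 1.00 Å long (bond order 0.74), H1-C1 is 1.77 Å long (0.09), C4-N6 is 2.44 Å long (0.04). The point at 99% of that stretch is not the path's end: its energy stands 12.5 kcal/mol above the minimum at the product end of the path. The calculation puts the whole step at a 20.2 kcal/mol reaction energy at B3LYP-D3(BJ)/def2-SVP in the gas phase, in electronic energy, between the minima at the two ends of the path.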